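Which bonds have to be broken and made in `N#C[C:10]1=[C:8](C#N)[C@:9]2(c3ccc(Cl)cc3)[CH:4]=[CH:6][C@H:2]1[CH2:11][CH2:7]2>>N#C[c:10]1[c:8](C#N)[c:9](-c2ccc(Cl)cc2)[cH:4][cH:6][cH:2]1.[CH2:11]=[CH2:7]`, and how high is the barrier of this step? As drawn, from left to right, this step is a retro-Diels-Alder loss of an alkene from a bicyclooctadiene to an arene. C9-C7 and C2-C11 have to break, and these are the two bonds broken in this step; no bond forms between atoms that are unbonded in the reactant. The remaining changes lie among atoms already joined. C11-C7 rises to a double bond. C9-C8, C9-C4, C10-C2 and C2-C6 gain double-bond character, and C8-C10 and C6-C4, the two double bonds as drawn in the reactant, become ring bonds of the arene.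

The reactant is a bicyclic molecule with C9 and C2 as its bridgeheads. Three bridges of two carbons each join them: C8 and C10, double-bonded to each other; C4 and C6, also double-bonded; and C7 and C11, two methylene groups, with C7 on C9 and C11 on C2. Each pair of bridges makes a six-membered ring as drawn. C8 and C10 each carry a cyano group, and C4 and C6 each carry one hydrogen. C9 carries a phenyl ring with chlorine in the para position, and C2 carries a hydrogen. Both bridgeheads are drawn as stereocentres.

The products are ethene, from C7 and C11, and a new benzene ring of C9, C8, C10, C2, C6 and C4. In that ring C9 bears the chlorophenyl group, the cyano groups stand on the neighbouring C8 and C10, and C2, C6 and C4 each bear one hydrogen.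

Counted from the reactant at its lowest located minimum: electronic energies, gas phase, geometries from B3LYP-D3(BJ)/def2-SVP throughout. This step's barrier is 31.6 kcal/mol at M06-2X/def2-TZVP and 35.0 kcal/mol at ωB97M-V/def2-TZVP: it moves by +3.4 kcal/mol. Among the 112 steps of its class computed alike the median move is +3.2 kcal/mol; between +2.9 kcal/mol and +3.5 kcal/mol lie eight of ten: this step lies inside that span. The barrier at M06-2X/def2-TZVP with the class's median added came within 0.3 kcal/mol of the barrier at ωB97M-V/def2-TZVP in eight of ten or more of these steps: allow for as much on a next step of the class. This step's own sum, 34.8 kcal/mol, misses its barrier at ωB97M-V/def2-TZVP by 0.2 kcal/mol: within the allowance; with nothing added the two barriers lie 3.4 kcal/mol apart; this step is one of the 112 steps counted.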